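A forecaster working from the drawing alone had the structures, the bonds that change, the level and the medium in view; any energy or distance of the saddle point stayed out of sight. The drawn step is `CC[B:1](CC)[CH2:7][C:2](CC#N)=[O:8]>>CC[B:1](CC)[O:8][C:2](CC#N)=[CH2:7]`. The step drawn here, read from left to right, is a 1,3-shift of boron from carbon to oxygen in an alpha-boryl ketone.

In the reactant, B1 carries two ethyl groups and is bonded to C7, a methylene carbon attached to the carbonyl carbon C2. C2 also bears a cyanomethyl group, and O8 is its carbonyl oxygen. In the product, B1 is bonded to O8, and C7 is a terminal methylene carbon doubly bonded to C2. B1-O8 forms and B1-C7 breaks. C7-C2 rises to a double bond, and C2-O8 drops to a single bond.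

From these structures the forecaster reasoned that the empty orbital on boron would accept a lone pair of O8. It reasoned that the carbon-boron bond would slide into the developing double bond. The forecaster argued that a concerted shift through this orbital should be easy. The forecaster thought the two ethyl groups would add a little to the cost by weakening the Lewis acidity of boron. The forecaster expected the cyanomethyl group to make O8 a poorer donor, and it expected the same group to stabilise the developing enolate character. The forecaster judged the barrier from these effects. The forecaster reasoned that replacing a boron-carbon bond with a boron-oxygen bond should make the step strongly favourable. The forecaster concluded that the transition state should be early. It pictured B1-C7 as only modestly stretched at that point, and it pictured B1-O8 as still long.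

The height of the climb comes next. The setting, unless another is named: electronic energy, ωB97M-V/def2-TZVP//B3LYP-D3(BJ)/def2-SVP, the gas phase, with a barrier measured from the minimum at the reactant end of the path. The calculation gives a 9.0 kcal/mol barrier at ωB97M-V/def2-TZVP//B3LYP-D3(BJ)/def2-SVP in the gas phase, in electronic energy, above the minimum at the reactant end of the path. The blind forecast of 20.0 kcal/mol for the barrier in electronic energy above the minimum at the reactant end of the path at ωB97M-V/def2-TZVP//B3LYP-D3(BJ)/def2-SVP in the gas phase turned out 11.0 kcal/mol too high. For the step as a whole, the computed figure is a -18.3 kcal/mol reaction energy at ωB97M-V/def2-TZVP//B3LYP-D3(BJ)/def2-SVP in the gas phase, in electronic energy, between the minima at the two ends of the path.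

The geometry turns to the two bonds at boron. The path opens with a B1-C7 distance of 1.60 Å at the reactant end of the path. The optimised saddle point has a B1-C7 distance of 1.84 Å at the transition state. The forecast of 1.90 Å for B1-C7 turned out 0.06 Å too long, which counts as a hit. The same structure carries a B1-O8 distance of 1.61 Å. The forecast of 1.80 Å for B1-O8 turned out 0.19 Å too long. The path finishes with a B1-O8 distance of 1.38 Å at the product end of the path.

How far have the bonds come at the saddle point? Bond orders are Wiberg bond orders in the IAO basis and charges are IAO charges, at B3LYP-D3(BJ)/def2-SVP. For boron, the calculation pairs B1 with a charge of 0.37 e at the reactant end of the path with B1 with a charge of 0.31 e at the transition state. For the carbonyl oxygen, it pairs O8 with a charge of -0.39 e at the reactant end of the path with O8 with a charge of -0.35 e at the transition state. The two bonds at boron show a bond order of 0.66 for B1-O8 and a bond order of 0.60 for B1-C7. The other two bonds show a bond order of 1.29 for C7-C2 and a bond order of 1.39 for C2-O8. B1-O8 stands at 55% of its change in bond order, and B1-C7 stands at 38% of its change in bond order. B1-O8 is further along than B1-C7 at the transition state. Along the path the bonds change in one stage. On average the two forming and breaking bonds stand at 47% of their change in bond order at the transition state. The blind forecast that the transition state would be early does not hold: the saddle point is central.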